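In `C[c:7]1[cH:1][cH:6][nH][c:3]1O` the five-membered ring holds one nitrogen, which bears a hydrogen, and four carbons. C3 and C6 are the two carbons joined to that nitrogen. C3 carries a hydroxy group, while C6 carries only hydrogen. C7, the neighbour of C3, bears a methyl group, and C1 lies between C7 and C6. With labels the step is `C[c:7]1[cH:1][cH:6][nH][c:3]1O>>C[C:7]1=[CH:1][CH:6]2N[C:3]12O`. In the product `C[C:7]1=[CH:1][CH:6]2N[C:3]12O` a new bond, C3-C6, forms across the ring. As drawn, this gives a three-membered ring of C3, C6 and the nitrogen, fused along C3-C6 to a four-membered ring of C3, C7, C1 and C6. The double bond of the product is drawn between C7 and C1, and the hydroxy group now stands on a bridgehead carbon that is also bonded to nitrogen.

What would one make of this from the drawings alone? The forecaster reasoned that a closure in which nothing is broken should pass through one transition state, and it thought that nothing on the product side would call for a second event. The forecaster argued that the stabilization of the cyclic pi system would be lost gradually along the way. It reasoned that the cost of the fused small rings would likewise pile up toward the product. On these two counts the forecaster expected a transition state that comes late on the path. The hydroxy group on C3 and the methyl group on C7 were thought to soften the cost somewhat, but the forecaster judged that they would not compensate for it. The barrier was expected to lie somewhat above the reaction energy.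

To follow the path, two conventions are needed. For the energies, unless something else is named, an energy here is an electronic energy at B3LYP-D3(BJ)/def2-SVP in the gas phase, and a barrier is counted from the minimum at the reactant end of the path. For the bonding, the bond orders are of Wiberg's kind, in the IAO basis and the charges are IAO charges.

The quantity to watch on the reactant side of the path is the separation of the two carbons next to nitrogen. In the calculation, 23% into the stretch of the path in which the bonds change, the electronic energy at B3LYP-D3(BJ)/def2-SVP in the gas phase stands at 99.1 kcal/mol above the minimum at the reactant end of the path; C3-C6 is 1.95 Å long (bond order 0.36). Where does the top of the profile lie? On the optimised path the transition state comes at 31% of the stretch of the path in which the bonds change. The position of the saddle point: the blind forecast that the transition state would be late does not hold: judged by how far the bond changes have come, the transition state is early.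

The height of that point is a barrier of 99.4 kcal/mol in electronic energy above the minimum at the reactant end of the path at B3LYP-D3(BJ)/def2-SVP in the gas phase. A single-point evaluation on the same geometries yields a barrier of 96.6 kcal/mol in electronic energy above the minimum at the reactant end of the path at ωB97M-V/def2-TZVP//B3LYP-D3(BJ)/def2-SVP in the gas phase. Concerning the height, the blind forecast of 68.0 kcal/mol for the barrier in electronic energy above the minimum at the reactant end of the path at B3LYP-D3(BJ)/def2-SVP in the gas phase came out 31.4 kcal/mol too low.

Beyond the saddle point the thing to look at is again the contact across the ring, now near the product end, where the drawn structure shows a single bond between the bridgeheads. Close to the end of the stretch, 96% into the stretch of the path in which the bonds change, the electronic energy at B3LYP-D3(BJ)/def2-SVP in the gas phase stands at 83.1 kcal/mol above the minimum at the reactant end of the path; C3-C6 is 1.52 Å long (bond order 0.88). What remains is the form of the profile as a whole. The blind forecast that the path would run in one stage holds: the path has a single stage.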